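In `C/[N+:7]([CH2-:9])=[CH:2]\C#N.CS(=O)(=O)/[CH:5]=[CH:4]/C>>CS(=O)(=O)[C@@H:5]1[C@@H:2](C#N)[N:7](C)[CH2:9][C@H:4]1C`, two bonds form, C2-C5 and C9-C4, and C5-C4 drops to a single bond. As drawn, from left to right, this step is a 1,3-dipolar cycloaddition of an azomethine ylide to an alkene. The ylide, `C/[N+:7]([CH2-:9])=[CH:2]\C#N`, is an open chain of three atoms, C9, N7 and C2. C9 is a methylene end bearing the formal negative charge. N7 bears the formal positive charge and a methyl group, and its double bond runs to C2, which carries one hydrogen and a cyano group. The alkene, `CS(=O)(=O)/[CH:5]=[CH:4]/C`, has a methylsulfonyl group on C5 and a methyl group on C4, each of these carbons also carrying one hydrogen, and the two groups stand trans across the double bond as drawn. The product, `CS(=O)(=O)[C@@H:5]1[C@@H:2](C#N)[N:7](C)[CH2:9][C@H:4]1C`, is a neutral pyrrolidine, a saturated five-membered ring with one nitrogen atom. There, the double bond at N7 is a single bond and both formal charges are gone. The sulfonyl-bearing C5 is the neighbour of the cyano-bearing C2, and the methyl-bearing C4 is the neighbour of C9. C2, C5 and C4 are drawn as stereocentres in the product. Electronic energies in the gas phase are used throughout; one set of geometries, optimised at B3LYP-D3(BJ)/def2-SVP, serves both levels; a reaction energy is the difference between the separate, relaxed molecules of the two sides. This step's reaction energy reads -60.7 kcal/mol at B3LYP-D3(BJ)/def2-SVP and -65.5 kcal/mol at ωB97M-V/def2-TZVP; that is a shift of -4.8 kcal/mol. Over 449 counted steps of this class, the median shift is -6.9 kcal/mol and eight of ten fall between -8.5 kcal/mol and -5.0 kcal/mol; this step, one of those counted, lies over that span. For a further step in this class, take 6.9 kcal/mol off its reaction energy at B3LYP-D3(BJ)/def2-SVP to estimate the one at ωB97M-V/def2-TZVP, give or take 1.9 kcal/mol, as far as that span reaches from the median; such a margin covers the move from one level to the other and says nothing of the error left at the second. Applied to this step, the rule turns -60.7 kcal/mol into -67.6 kcal/mol (less 6.9 kcal/mol), against -65.5 kcal/mol at ωB97M-V/def2-TZVP; the difference, 2.1 kcal/mol, is outside the margin.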